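Where on its path does the saddle point of the step `C[CH:1]=[N+:6]=[N-:4].CC[C:8]#[C:5]C(=O)OC>>CC[C:8]1=[C:5](C(=O)OC)[N:4]=[N:6][C@H:1]1C` lie, and how does that place stand among the steps of its class?

At the saddle point of this step the reacting atoms form a ring of five atoms: C1, N6, N4, C5 and C8. As drawn, from left to right, this step is a 1,3-dipolar cycloaddition of a diazo compound to an alkyne.

One partner is the diazo compound `C[CH:1]=[N+:6]=[N-:4]`. Its chain of three reacting atoms runs C1, N6, N4. C1 is a carbon that bears a methyl group and one hydrogen, N6 is the central nitrogen with the formal positive charge, and N4 is the terminal nitrogen with the formal negative charge. The other partner is the alkyne `CC[C:8]#[C:5]C(=O)OC`, whose triple bond joins C8 and C5. C8 bears an ethyl group, and C5 bears a methyl ester group, attached through its carbonyl carbon.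

The two ends of the diazo chain meet the two ends of the triple bond. Two bonds form: C1-C8 links the carbon with the methyl group to the carbon with the ethyl group, and N4-C5 links the terminal nitrogen to the carbon with the ester group. No bond breaks as drawn. C1-N6, a double bond in the diazo compound, drops to a single bond. C8-C5, a triple bond in the alkyne, stands as a double bond in the product. N6-N4 is drawn as a double bond on both sides of the arrow.

The product is `CC[C:8]1=[C:5](C(=O)OC)[N:4]=[N:6][C@H:1]1C`, a five-membered ring of C1, N6, N4, C5 and C8 with no formal charges drawn. In this ring C5 carries the ester group and C8 the ethyl group, and these two atoms share the carbon-carbon double bond. N4 and N6 share the other double bond. C1 carries the methyl group and its hydrogen, has single bonds to both of its ring neighbours, and is drawn with a defined configuration.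

Counted from the complex of the two partners, the energies are electronic, at B3LYP-D3(BJ)/def2-SVP in the gas phase; how far a bond has come is measured by the share made of its change in Wiberg bond order from end to end of the path. This step's barrier is 15.2 kcal/mol and its reaction energy -51.3 kcal/mol. The saddle point has C1-C8 at 2.19 Å (bond order 0.33) and N4-C5 at 2.46 Å (bond order 0.19). On the mean the two forming bonds have come 25% of their way at the saddle point; the 233 steps of its class computed alike show a median of 27%, eight of ten between 23% and 30%: this step lies inside that span. These steps split at their median reaction energy, -44.0 kcal/mol: the more downhill half has its saddle points at a median of 25%, the other half at 28%: in this class the bonds have come less far at the saddle points of the more downhill steps; this step is of the more downhill half. Three classes computed alike, in the order of their median reaction energies, each with that median and with the median of how far the bonds have come at its saddle points: this step's class, 233 steps: -44.0 kcal/mol, 27%; a rearrangement of an isocyanide to a nitrile, 195 steps: -19.3 kcal/mol, 61%; a loss of dihydrogen from a five-membered ring (a 1,4-elimination across the ring), 128 steps: +10.1 kcal/mol, 47%. Within 4 points of the median of this step's class: there lie eight of ten or more of its steps, and so much a next step of the class has to allow for; less far the more downhill that next step is.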